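Start with what hangs on the reacting atoms in the drawing: `C[C:9]#[N+:3][CH-:1]/[CH:10]=[C:2](/C(F)(F)F)[CH3:5]>>C/[CH:9]=[N:3]/[CH:1]=[CH:10]\[C:2](C(F)(F)F)=[CH2:5]`. The step drawn here, read from left to right, is a [1,6] shift of hydrogen from a methyl group, cis to the dipole on the far carbon of the vinyl group, to the nitrile carbon of a C-vinyl nitrile ylide, giving a 2-azatriene. C5 is the methyl carbon that carries H5, and it shares C2 with a trifluoromethyl group. C2 is joined by a double bond to C10, which bears one hydrogen and is bonded to C1. C1 carries one hydrogen and the formal negative charge, and its other neighbour is N3, which has the formal positive charge. N3 is triply bonded to C9, whose one other substituent is a methyl group. In the step H5 passes from C5 to C9: H5-C5 breaks and H5-C9 forms. C5-C2 rises to a double bond, which leaves C5 as a methylene end. C2-C10 drops to a single bond, and C10-C1 rises to a double bond. The carbon-nitrogen link at C9 is drawn double in the product, and neither formal charge remains there. A barrier is counted from the reactant at its lowest located minimum; the structures are the gas-phase ones throughout, and a solvent model is laid on them in single-point calculations; the level is B3LYP-D3(BJ)/def2-SVP throughout, and the kind of energy is electronic. In the gas phase this step's barrier is 13.9 kcal/mol; in a conductor-like polarizable continuum model of toluene it is 14.4 kcal/mol, a shift of +0.5 kcal/mol with the change of medium. Among the steps counted for the class, 166 in all, a median shift of +0.6 kcal/mol is found, and a span of +0.4 kcal/mol to +0.8 kcal/mol for eight of ten; this step, itself counted, lies within that span. As for a further step of this class, to get the barrier in the conductor-like model of toluene, add 0.6 kcal/mol to the one in the gas phase; the margin that goes with the estimate is 0.2 kcal/mol (so far does the span reach from its median); the margin tells how well the one medium's barrier can stand in for the other's, nothing on the continuum model's accuracy. Taking this step as the case, 13.9 kcal/mol plus 0.6 kcal/mol is 14.5 kcal/mol, beside 14.4 kcal/mol computed in the conductor-like model of toluene; the gap, 0.1 kcal/mol, lies inside the margin; with nothing added the gap would be 0.5 kcal/mol.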